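What can be read off the drawing, before any energy is trusted? The isobutyl member is drawn `CC(C)C[N:4]1[C:1](=O)[CH2:2][C:5]1(C)C>>CC(C)C[N:4]=[C:1]=O.C[C:5](C)=[CH2:2]`. The 4-pyridyl member is drawn `C[C:5]1(C)[CH2:2][C:1](=O)[N:4]1c1ccncc1>>C[C:5](C)=[CH2:2].O=[C:1]=[N:4]c1ccncc1`. Each reactant holds a four-membered ring. Within that ring, N4 carries the varied group, C1 carries the carbonyl oxygen, C2 is a methylene carbon and C5 carries two methyl groups. The drawings differ in one place, the group on N4. The isobutyl group reaches N4 through a methylene carbon, and the 4-pyridyl group reaches it through a ring carbon.

The position of that group is plain from the same drawings. N4 is an atom that loses a bond, C5-N4, so the varied group sits directly on a reacting atom. The other bond that breaks, C2-C1, lies one atom away from N4. On the product side, C2-C5 rises to a double bond, and N4-C1 rises to a double bond.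

Three things have to be known. Does the group on N4 change the barrier at all? If it does, by how much? And does the change appear at C5-N4 alone, or at C2-C1 as well?

Terms come before any number: unless something else is named, an energy here is an electronic energy at ωB97M-V/def2-TZVP on geometries from B3LYP-D3(BJ)/def2-SVP in the gas phase and a barrier is counted from the reactant at its lowest located minimum. As computed, from the 4-pyridyl member to the isobutyl member the barrier in electronic energy above the reactant at its lowest located minimum at ωB97M-V/def2-TZVP//B3LYP-D3(BJ)/def2-SVP in the gas phase goes up by 3.0 kcal/mol, from 50.4 kcal/mol to 53.4 kcal/mol.

Where, then, do the two transition states differ? The group stands on N4. The bond to ask about next is C5-N4. In the optimised structures, C5-N4 at the transition state of the isobutyl member, 2.36 Å, is shorter than that bond at the transition state of the 4-pyridyl member, 2.43 Å.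

What of C2-C1, one atom away from N4? The isobutyl transition state shows lengths of 1.84 Å for C2-C1 and 2.36 Å for C5-N4 at the transition state of the isobutyl member, and the 4-pyridyl transition state shows lengths of 1.83 Å for C2-C1 and 2.43 Å for C5-N4 at the transition state of the 4-pyridyl member.

Distances alone leave open how far each bond has changed, and that needs a measure: bond orders are Wiberg bond orders in the IAO basis, at B3LYP-D3(BJ)/def2-SVP. By that measure, the two members are about the same in the C2-C1 distance, the mean share of their change in bond order that the two breaking bonds have made and the synchronicity, all at the transition state.

Which of the two breaking bonds has gone further within each member? At the transition state of the isobutyl member, C2-C1 is less advanced than C5-N4, and at the transition state of the 4-pyridyl member, C5-N4 is further along than C2-C1. Where on the path do these structures stand? The transition state is late in both members.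

Where does the step end? In the calculation, the reaction energy in electronic energy between the separate, relaxed molecules of the two sides at ωB97M-V/def2-TZVP//B3LYP-D3(BJ)/def2-SVP in the gas phase for the 4-pyridyl member, 21.8 kcal/mol, is higher than that for the isobutyl member, 19.9 kcal/mol.

What does the method used for the geometries give for the barriers? There, the barrier in electronic energy above the reactant at its lowest located minimum at B3LYP-D3(BJ)/def2-SVP in the gas phase for the isobutyl member, 50.7 kcal/mol, is higher than that for the 4-pyridyl member, 47.4 kcal/mol.

Does the barrier go along with the C5-N4 distance in this pair?

In this pair the lower barrier in electronic energy above the reactant at its lowest located minimum at ωB97M-V/def2-TZVP//B3LYP-D3(BJ)/def2-SVP in the gas phase goes with the longer C5-N4 distance at the transition state.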